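Student: how high is the barrier for this ring to lose its sulfur dioxide, and which of the many possible numbers should I quote?

Tutor: Start with the groups around the reacting atoms in `COC(=O)C[C:5]1=[CH:8][C@H:4](C)[S:3](=O)(=O)[CH2:2]1>>COC(=O)C[C:5](/[CH:8]=[CH:4]\C)=[CH2:2].O=[S:3]=O`. The ring has five atoms: C5, C8, C4, S3 and C2. S3 carries two oxygens and is bonded to both C4 and C2. C4 carries a methyl group and C2 is a bare methylene. C5 and C8 share the ring's double bond, and C5 also carries a side chain, a methylene leading to a methyl ester. Compare the two sides: C4-S3 and C2-S3 break, C4-C8 rises to a double bond, C5-C2 rises to a double bond, and C8-C5 drops to a single bond.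

The step drawn here, read from left to right, is a cheletropic loss of sulfur dioxide from a 3-sulfolene to a diene.

From the structures one would expect the ester side chain to matter only weakly, since a saturated carbon stands between it and the breaking bonds. The forecaster reasoned that the methyl group on C4 should lower the barrier slightly against the bare parent ring. It reasoned that trading two sigma bonds for one extra carbon-carbon pi bond and the pi bonding of sulfur dioxide would leave the reaction uphill, and that the cis double bond at C4-C8 should add to the cost.

Before any number, we need to agree on what is being counted. The level is ωB97M-V/def2-TZVP//B3LYP-D3(BJ)/def2-SVP in the gas phase and the energies are given in electronic energy, unless something else is named; a barrier is counted from the reactant at its lowest located minimum. On those terms the calculation finds a barrier in electronic energy above the reactant at its lowest located minimum at ωB97M-V/def2-TZVP//B3LYP-D3(BJ)/def2-SVP in the gas phase that comes to 37.8 kcal/mol. The blind forecast of 36.0 kcal/mol for the barrier in electronic energy above the reactant at its lowest located minimum at ωB97M-V/def2-TZVP//B3LYP-D3(BJ)/def2-SVP in the gas phase came out 1.8 kcal/mol too low, which counts as a hit.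

Now keep the saddle point and change the kind of energy. Adding zero-point energy brings us to a barrier in electronic energy with zero-point energy above the reactant at its lowest located minimum at ωB97M-V/def2-TZVP//B3LYP-D3(BJ)/def2-SVP in the gas phase that comes to 36.1 kcal/mol. The next kind is enthalpy, with a barrier in enthalpy above the reactant at its lowest located minimum at ωB97M-V/def2-TZVP//B3LYP-D3(BJ)/def2-SVP in the gas phase that comes to 36.4 kcal/mol. Free energy comes next, as a barrier in free energy (harmonic, 1 atm) above the reactant at its lowest located minimum at ωB97M-V/def2-TZVP//B3LYP-D3(BJ)/def2-SVP in the gas phase that comes to 36.4 kcal/mol. A separate treatment of the low modes yields a barrier in free energy (low modes after Grimme, 1 atm) above the reactant at its lowest located minimum at ωB97M-V/def2-TZVP//B3LYP-D3(BJ)/def2-SVP in the gas phase that comes to 35.9 kcal/mol.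

The standard state of a free energy for a dissolved species is a fixed reference concentration, where that of a gas is a fixed reference pressure. Referring the harmonic figure to that state yields a barrier in free energy (harmonic, 1 M) above the reactant at its lowest located minimum at ωB97M-V/def2-TZVP//B3LYP-D3(BJ)/def2-SVP in the gas phase that comes to 36.4 kcal/mol. The low-mode figure becomes a barrier in free energy (low modes after Grimme, 1 M) above the reactant at its lowest located minimum at ωB97M-V/def2-TZVP//B3LYP-D3(BJ)/def2-SVP in the gas phase that comes to 35.9 kcal/mol.

Next, hold the geometries and ask what each level of theory makes of them. In the calculation, the barrier in electronic energy above the reactant at its lowest located minimum in the gas phase, always with the saddle point and the minima on both sides as optimised at B3LYP-D3(BJ)/def2-SVP, comes to 21.5 kcal/mol at B3LYP-D3(BJ)/def2-SVP, 27.2 kcal/mol at B3LYP/6-31G(d), 31.9 kcal/mol at ωB97X-D/def2-SVP and 37.8 kcal/mol at ωB97M-V/def2-TZVP. Measured against the level that supplied the geometries, in electronic energy in the gas phase, the change from B3LYP-D3(BJ)/def2-SVP to B3LYP/6-31G(d)//B3LYP-D3(BJ)/def2-SVP raises the barrier, counted from the reactant at its lowest located minimum, by 5.7 kcal/mol. Likewise, in electronic energy in the gas phase, the change from B3LYP-D3(BJ)/def2-SVP to ωB97X-D/def2-SVP//B3LYP-D3(BJ)/def2-SVP raises the barrier, counted from the reactant at its lowest located minimum, by 10.4 kcal/mol.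

Finally, where does the step lead? The path closes with a reaction energy in electronic energy between the minima at the two ends of the path at ωB97M-V/def2-TZVP//B3LYP-D3(BJ)/def2-SVP in the gas phase that comes to 15.0 kcal/mol. The geometry's own level has a reaction energy in electronic energy between the minima at the two ends of the path at B3LYP-D3(BJ)/def2-SVP in the gas phase that comes to 0.8 kcal/mol. The two molecules apart show a reaction energy in electronic energy between the separate, relaxed molecules of the two sides at ωB97M-V/def2-TZVP//B3LYP-D3(BJ)/def2-SVP in the gas phase that comes to 23.0 kcal/mol. The blind forecast of 20.0 kcal/mol for the reaction energy in electronic energy between the separate, relaxed molecules of the two sides at ωB97M-V/def2-TZVP//B3LYP-D3(BJ)/def2-SVP in the gas phase came out 3.0 kcal/mol too low.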